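Groups on the reacting atoms, read straight off the drawing: `C/[N:6]=[N+:4](\C)[N-:7]C.CC(=O)[C:1]#[CH:9]>>CC(=O)[C:1]1=[CH:9][N:6](C)[N:4](C)[N:7]1C`. Each of the three nitrogens, N6, N4 and N7, carries one methyl group. They make an open chain with N4 in the middle. N4 bears the formal positive charge and N7 the formal negative charge, while N6 is formally neutral and joined to N4 by a double bond. N4-N7 is drawn as a single bond, on both sides of the arrow. On the alkyne, C1 carries an acetyl group, whose carbonyl carbon stands right next to this reacting atom. C9 is the terminal alkyne carbon and carries one hydrogen. As drawn, from left to right, this step is a 1,3-dipolar cycloaddition of an azimine to an alkyne.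

Note to self on the atoms: the two ends of the nitrogen chain, N6 and N7, are the ones that take new partners, and the middle nitrogen N4 gets no new bond. The pairing as drawn puts N6 on the hydrogen-bearing C9 and N7 on the acetyl-bearing C1. Two bonds form: N6-C9 and N7-C1. N6-N4 drops to a single bond, and C9-C1 drops from a triple to a double bond. At the saddle point the reacting atoms N6, N4, N7, C1 and C9 form a ring of five atoms. The product `CC(=O)[C:1]1=[CH:9][N:6](C)[N:4](C)[N:7]1C` is a neutral ring of three nitrogens and two carbons, with C1 now bearing N7 beside its acetyl group, and C9 now bearing N6 beside its hydrogen.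

Electronic energies in the gas phase, barriers from the separated molecules; both levels on geometries from B3LYP-D3(BJ)/def2-SVP. The barrier of this step: 12.0 kcal/mol at B3LYP/def2-SVP; 3.8 kcal/mol at B3LYP-D3(BJ)/def2-SVP; the move, -8.2 kcal/mol. Of its class 255 steps are computed alike: for them that move has a median of -8.8 kcal/mol, and eight of ten lie between -10.2 kcal/mol and -7.4 kcal/mol: this step lies inside that span. For a next step of this class computed alike: add the class's median to the barrier at B3LYP/def2-SVP and allow for 1.4 kcal/mol: so near the sum came to the barrier at B3LYP-D3(BJ)/def2-SVP in eight of ten or more of these steps. Held against this step: the sum, 3.2 kcal/mol, lies 0.6 kcal/mol from the barrier at B3LYP-D3(BJ)/def2-SVP, 3.8 kcal/mol: inside the allowance. This step's barrier is better taken from ωB97M-V/def2-TZVP, which on the same geometries gives 11.0 kcal/mol.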